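`C[C@H](OC(C)(C)C)[CH:8]=[O+:5][BH3-:1]`

Notes to self, one hydride step. C8 bears one hydrogen and a secondary carbon, and that carbon carries a methyl group and a tert-butyl ether oxygen. C8 is double-bonded to O5, which has a formal plus charge. O5 carries B1, which has three hydrogens, H1 among them, and a formal minus charge.

The step as drawn: `C[C@H](OC(C)(C)C)[CH:8]=[O+:5][BH3-:1]>>C[C@H](OC(C)(C)C)[CH2:8][O:5][BH2:1]`.

The step drawn here, read from left to right, is a hydride shift from boron to carbon in the Lewis adduct of a borane and a carbonyl compound.

Reading the drawing: H1-C8 forms, B1-H1 breaks, and C8-O5 drops to a single bond. In the product, O5 and B1 have lost their formal charges, and B1 keeps its two remaining hydrogens.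

What should happen, going by the structures alone? The forecaster reasoned that moving the hydrogen onto the electrophilic carbon should relieve the charge separation of the reactant. It thought that the substituents near C8 should raise the barrier only slightly. For the geometry, the forecaster reasoned that the coordinated boron should already activate the carbon. It expected the boron-hydrogen bond to stretch only moderately, and it expected the forming carbon-hydrogen contact to stay long. It reasoned that a small stretch should cost the boron-hydrogen bond much of its order, while the long carbon-hydrogen contact should have gained comparatively little, so B1-H1 should be further along than H1-C8.

Now the saddle point, and first how long the two bonds are there. The optimised structure has lengths of 2.06 Å for H1-C8 and 1.24 Å for B1-H1 at the transition state. The reference points are B1-H1 at 1.23 Å at the reactant end of the path and H1-C8 at 1.10 Å at the product end of the path. The blind forecast of 1.45 Å for H1-C8 at the transition state came out 0.61 Å too short. On the boron side, the forecast of 1.35 Å for B1-H1 came out 0.11 Å too long.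

How far has each bond come? For this question, a note on conventions: the charges are IAO charges and the bond orders are of Wiberg's kind, in the IAO basis, at B3LYP-D3(BJ)/def2-SVP. The calculation has H1-C8 with a bond order of 0.07 at the transition state and B1-H1 with a bond order of 0.86. Around O5 the same structure has C8-O5 with a bond order of 1.51 and B1-O5 with a bond order of 0.56. In terms of progress, H1-C8 has made 7% of its change in bond order, and B1-H1 has made 12% of its change in bond order. On average the two forming and breaking bonds stand at 10% of their change in bond order. Turning to the sequence: the blind forecast that B1-H1 would be further along than H1-C8 at the transition state does not hold: B1-H1 and H1-C8 are about equally far along at the transition state.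

Where does that put the saddle point between the two ends? The saddle point is early, and the path has a single stage.

Energies next, with the convention first: barriers are counted from the minimum at the reactant end of the path; unless something else is named they are given in free energy (low modes after Grimme, 1 atm), in the gas phase, at ωB97M-V/def2-TZVP//B3LYP-D3(BJ)/def2-SVP. How high is the step? The computed answer is a 13.4 kcal/mol barrier in free energy (low modes after Grimme, 1 atm) above the minimum at the reactant end of the path at ωB97M-V/def2-TZVP//B3LYP-D3(BJ)/def2-SVP in the gas phase. The blind forecast of 13.0 kcal/mol for the barrier in free energy (low modes after Grimme, 1 atm) above the minimum at the reactant end of the path at ωB97M-V/def2-TZVP//B3LYP-D3(BJ)/def2-SVP in the gas phase came out 0.4 kcal/mol too low, which counts as a hit.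

And where does the step end? Its end point comes at a -35.6 kcal/mol reaction energy in free energy (low modes after Grimme, 1 atm) between the minima at the two ends of the path at ωB97M-V/def2-TZVP//B3LYP-D3(BJ)/def2-SVP in the gas phase.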